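`O=c1o[c:4](C(F)(F)F)[cH:8][cH:10][cH:2]1.CO[C:1]#[CH:3]>>CO[C:1]1=[CH:3][C@@:4]2(C(F)(F)F)OC(=O)[C@@H:2]1[CH:10]=[CH:8]2`

`CO[c:4]1[cH:8][cH:10][cH:2]c(=O)[o:7]1.CO[C:1]#[CH:3]>>CO[C@@:4]12[CH:8]=[CH:10][C@@H:2](C(=O)[O:7]1)[C:1](OC)=[CH:3]2`

One class holds both reactions shown: taken from left to right as drawn, either one is a Diels-Alder reaction of a 2-pyrone with an alkyne.

One thing separates the two drawings: the group on C4 of the pyrone, a trifluoromethyl group in the trifluoromethyl member and a methoxy group in the methoxy member. The left-hand side of each reaction holds two molecules, the pyrone and the alkyne, which carries a methoxy group on C1 and a hydrogen on C3. The right-hand side holds one molecule, a bicycle: a ring of six carbon atoms spanned by an ester bridge.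

For both members the right-hand side has two bonds that the left-hand side lacks, C2-C1 and C4-C3. These tie the two alkyne carbons to the two ends of the pyrone's stretch of double bonds. No bond breaks as drawn. C1-C3 drops from a triple to a double bond. C2-C10 and C8-C4 each drop to a single bond, and C10-C8 rises to a double bond.

The changed group sits directly on an atom whose bonds change, on both sides of the reaction. On the left-hand side, C4 is a ring carbon with a double bond to C8, and it bears the group. On the right-hand side, C4 is a bridgehead with four single bonds: to the group, to the ester oxygen, to C8 and to C3.

For both members the reaction energy is taken between the separate, relaxed molecules of the two sides, right-hand side less left-hand side; reactants and products keep their gas-phase structures, and the solvent model is applied to these in a single-point calculation; the four reaction energies are electronic energies, computed at B3LYP-D3(BJ)/def2-SVP; lower means more negative or less positive, and a lower member is named only where the two differ by more than 1.0 kcal/mol.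

The reaction energies in the gas phase are -49.8 kcal/mol (the trifluoromethyl member) and -41.6 kcal/mol (the methoxy member); the trifluoromethyl member's reaction energy is the lower of the two, by 8.2 kcal/mol.

In a conductor-like polarizable continuum model of acetonitrile the reaction energy of the trifluoromethyl member is -47.5 kcal/mol and that of the methoxy member -39.9 kcal/mol: a difference of 7.6 kcal/mol, and the trifluoromethyl member lies lower.

The methoxy member's reaction energy less the trifluoromethyl member's equals the energy of an exchange on paper, in which the methoxy member's reaction runs forwards and the trifluoromethyl member's backwards.

As the medium changes, the trifluoromethyl member's reaction energy shifts by +2.3 kcal/mol, the methoxy member's by +1.7 kcal/mol; that takes the difference from +8.2 kcal/mol to +7.6 kcal/mol: a change of 0.6 kcal/mol.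

In this class, where 533 pairs of 315 reactions are counted, the median sizes are 2.0 kcal/mol for the shift of a reaction energy and 0.5 kcal/mol for the change of a difference; in eight pairs out of ten the change stays at 0.9 kcal/mol or less; a lower member is named in the gas phase in 414 pairs; in the conductor-like model of acetonitrile that member stays lower in 383, gives way in none, and the call is too close in 31; that count includes this pair.

If the pair is a new one of this class, take the difference as it stands in the gas phase and use that value in the conductor-like model of acetonitrile: eight pairs out of ten stay within 0.9 kcal/mol; of the 414 ranked pairs the ranking survives in 383; the 0.5 kcal/mol of a difference compares with 2.0 kcal/mol for a reaction energy on its own: at least double; what is measured is the change of medium, not the error of the continuum model.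

Carried over unchanged, this pair's difference would be off by 0.6 kcal/mol, within the 0.9 kcal/mol allowed; in the gas phase as in the conductor-like model of acetonitrile, the lower reaction energy belongs to the trifluoromethyl member.

How often such an estimate holds was counted on some computed cases of the class; for further cases it may hold less often.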